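`CC(=O)N[CH2:9][CH2:2][N+:3](C)(C)[O-:7]>>CC(=O)N[CH:9]=[CH2:2].C[N:3](C)[OH:7]`

`CC(C)C[CH2:9][CH2:2][N+:3](C)(C)[O-:7]>>CC(C)C[CH:9]=[CH2:2].C[N:3](C)[OH:7]`

The two reactions drawn here belong to one class: read from left to right, each is a Cope elimination.

The single change between the two structures is the group on C9: the acetamido member carries an acetamido group there, bonded to C9 through its nitrogen, and the isobutyl member carries an isobutyl group, bonded to C9 through its methylene carbon. Each reactant is an amine oxide in which N3 bears two methyl groups, the carbon C2 and the oxygen O7; N3 has a formal positive charge and O7 a formal negative charge. C2 is a methylene carbon joined to C9, and C9 holds the hydrogen H9. In both reactions the H9-O7 bond forms, the H9-C9 bond breaks and the C2-N3 bond breaks, and C9-C2 rises to a double bond. The varied group sits directly on a reacting atom: C9 gives up H9 and becomes one end of the new double bond. Each reaction yields two molecules. One is an alkene with a terminal methylene at C2: the vinyl amide of acetic acid from the acetamido member, and an alkene bearing the isobutyl group on C9 from the isobutyl member. The other, common to both, is dimethylhydroxylamine, with the former H9 on O7.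

No structure is optimised anew in the solvent model: the geometries are the gas-phase ones; all barriers here are electronic energies from one level, B3LYP-D3(BJ)/def2-SVP; either member's barrier starts from the reactant at its lowest located minimum; at 1.0 kcal/mol or less a gap counts as too close to call.

In the gas phase the calculation gives 25.1 kcal/mol for the acetamido member and 18.9 kcal/mol for the isobutyl member; the isobutyl member's is the lower by 6.2 kcal/mol.

The acetamido member comes to a barrier of 28.8 kcal/mol in a conductor-like polarizable continuum model of acetonitrile, the isobutyl member to one of 25.2 kcal/mol; the gap is 3.6 kcal/mol, and the lower barrier is the isobutyl member's.

Going from the gas phase to the conductor-like model of acetonitrile, the barrier of the acetamido member moves by +3.7 kcal/mol, that of the isobutyl member by +6.3 kcal/mol; taken as the isobutyl member's barrier less the acetamido member's, the gap is -6.2 kcal/mol in the gas phase and -3.6 kcal/mol in the conductor-like model of acetonitrile, a move of 2.6 kcal/mol.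

For the 65 pairs counted in this class, which 82 reactions make up, the same change of medium moves a barrier by 4.2 kcal/mol in the median and a pair's gap by 1.3 kcal/mol, sizes without sign; eight of ten gaps move by 2.5 kcal/mol or less; of the 57 pairs with a called gap in the gas phase the order is the same in the conductor-like model of acetonitrile for 38, the other way round for none and too close to call for 19; this pair is one of those counted.

Where a further pair of the class comes in, the gap in the gas phase carries over to the conductor-like model of acetonitrile as it is, within 2.5 kcal/mol in eight cases of ten; a barrier by itself moves by 4.2 kcal/mol in the median, at least twice as far as a gap (1.3 kcal/mol); the 2.5 kcal/mol comes from the spread of the gaps' moves and says nothing of the error of the continuum model.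

This pair's own move of the gap, 2.6 kcal/mol, lies beyond the 2.5 kcal/mol that covers eight cases of ten; the isobutyl member has the lower barrier in the gas phase and in the conductor-like model of acetonitrile alike: the order holds.

How often such an estimate holds was counted on some computed cases of the class; for further cases it may hold less often.

On the same geometries the more reliable ωB97M-V/def2-TZVP gives gas-phase barriers of 32.9 kcal/mol for the acetamido member and 28.8 kcal/mol for the isobutyl member.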